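Notes to self, for when I come back to this step.

Starting from the drawing: `C/[N+:4]([O-:9])=[CH:5]/c1cccc(C#N)c1.c1coc([C:6]#[CH:7])n1>>C[N:4]1[O:9][C:6](c2ncco2)=[CH:7][C@@H:5]1c1cccc(C#N)c1`. On the left, N4 carries a methyl group and O9, with a formal plus on N4 and a formal minus on O9. N4 is double-bonded to C5, and C5 carries one hydrogen and a phenyl ring with a cyano group in the meta position. The partner is a terminal alkyne: C7 bears its hydrogen, and C6 bears an oxazole ring, attached through the ring carbon that lies between ring oxygen and ring nitrogen. The labels show which atoms pair up. C5 meets C7, the terminal carbon, and O9 meets C6, the carbon with the oxazole on it. So two bonds form, C5-C7 and O9-C6. C5-N4 drops to a single bond, and C7-C6 drops from a triple to a double bond. The product holds a five-membered ring of N4, O9, C6, C7 and C5.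

The step drawn here, read from left to right, is a 1,3-dipolar cycloaddition of a nitrone to an alkyne.

The saddle point and the minima on both sides were optimised at B3LYP-D3(BJ)/def2-SVP, and each other level here is a single point on those geometries. How high is the barrier at the geometry's own level? What do ωB97X-D/def2-SVP and ωB97X-D/6-311+G(d,p) give on those geometries? And how far does each stand from the geometry's own number?

The level is B3LYP-D3(BJ)/def2-SVP in the gas phase, the energies are given in electronic energy and a barrier is counted from the separated molecules, unless something else is named. For this step the calculation has a 9.6 kcal/mol barrier at B3LYP-D3(BJ)/def2-SVP in the gas phase, in electronic energy, above the separated molecules. Next comes an 11.6 kcal/mol barrier at ωB97X-D/def2-SVP//B3LYP-D3(BJ)/def2-SVP in the gas phase, in electronic energy, above the separated molecules. The remaining single point brings a 14.5 kcal/mol barrier at ωB97X-D/6-311+G(d,p)//B3LYP-D3(BJ)/def2-SVP in the gas phase, in electronic energy, above the separated molecules.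

Now the reaction energies, from the two open molecules to the ring. The geometry's own level stands at a -45.3 kcal/mol reaction energy at B3LYP-D3(BJ)/def2-SVP in the gas phase, in electronic energy, between the separate, relaxed molecules of the two sides. The first single point comes to a -52.2 kcal/mol reaction energy at ωB97X-D/def2-SVP//B3LYP-D3(BJ)/def2-SVP in the gas phase, in electronic energy, between the separate, relaxed molecules of the two sides. The second has a -46.3 kcal/mol reaction energy at ωB97X-D/6-311+G(d,p)//B3LYP-D3(BJ)/def2-SVP in the gas phase, in electronic energy, between the separate, relaxed molecules of the two sides.

Back to the barrier, for the shifts, taking the levels in the same order. Going from B3LYP-D3(BJ)/def2-SVP to ωB97X-D/def2-SVP//B3LYP-D3(BJ)/def2-SVP, in electronic energy in the gas phase, raises the barrier, counted from the separated molecules, by 2.0 kcal/mol. For the remaining level, going from B3LYP-D3(BJ)/def2-SVP to ωB97X-D/6-311+G(d,p)//B3LYP-D3(BJ)/def2-SVP, in electronic energy in the gas phase, raises the barrier, counted from the separated molecules, by 4.9 kcal/mol.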